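How high is the barrier for this ring to leave its starting shape? We begin at the board, with the drawing in front of us. `c1cc(SC)ccc1-c1nc(s[c:4]1[C@@H:8]1[CH2:5][CH2:7][C:6]([F:3])([F:10])[CH2:2][C@H:1]1[C:9](NCC#N)=O)C` We read the moving part as the ring C8-C5-C7-C6-C2-C1. A thiazole joins the ring at C8 through its carbon C4, and that thiazole also carries a methyl group and a phenyl ring with a methylthio group. On C1 we find the amide arm, attached through its carbonyl carbon C9, with a cyanomethyl group on the amide nitrogen. F3 and F10 share C6, and C5, C7 and C2 carry only hydrogens. The motion is a cyclohexane ring passing out of its chair. C4 on C8 is equatorial, F3 on C6 is equatorial, F10 on C6 is axial and C9 on C1 is equatorial in the starting chair. Energies and structures are those of OrbMol v2, a neural network potential. The path starts from this chair, which need not be the lower one.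

The forecaster judged the starting chair comfortable, with the thiazole and the amide arm both equatorial on adjacent carbons and only the little F10 axial of note. The barrier, the forecaster reasoned, came from forcing a run of ring torsions through near-eclipsing, and the parent ring served as the reference. Eclipsing at the C8-C1 bond looked costly, in the mistaken belief that it pushed the large groups towards each other (it in fact turns these trans groups apart), and the ring was pictured puckering instead through the less crowded side around C6, C7 and C2. The geminal fluorines were thought to widen the carbon angles a little and add polar eclipsing with neighbouring hydrogens, and these effects seemed roughly to cancel, leaving the barrier just above the parent's through the drag of the substituents. In the end form, both large groups were seen staying pseudo-equatorial while their dihedral opened and eased their gauche contact, and the carbon-fluorine dipoles reoriented at little cost. A contact between the amide hydrogen and the ring was granted some stabilising effect, which placed the end form just under the parent's gap.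

Now we turn to the calculation and take the energies in order along the path. Gas-phase electronic energy is meant, counted from the starting minimum. The path crosses a saddle point 10.2 kcal/mol above the start. The path was followed from a single initial conformer. The guess of 10.8 kcal/mol for the barrier ended up 0.6 kcal/mol too high.

Then we look at the ring itself. The ring begins as a chair and finishes as a twist-boat. The ring's puckering amplitude reads 0.59 Å at the saddle, against 0.57 Å in the chair and 0.76 Å in the twist-boat. The end lies 4.7 kcal/mol above the start. The end minimum sits behind a barrier of 5.5 kcal/mol for the way back. For end minus start the guess came to 5.0 kcal/mol, 0.3 kcal/mol too high. The potential mimics ωB97M-V in def2-TZVPD. We close the board with this step drawn. The step ends before the other chair, which was left out.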